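Here is the step in front of me: `C[C:1](C)=[S+:9][O-:2].COC(=O)CC[C:3]#[CH:4]>>COC(=O)CC[C:3]1=[CH:4][O:2][S:9][C:1]1(C)C`.

Two bonds have to be made: C1-C3 and O2-C4. C1 is the carbon with two methyl groups, doubly bonded to S9 on the left. S9 carries O2, and the formal charges sit on that pair: plus on S9, minus on O2. C3 and C4 are the two ends of the triple bond. C4 bears a hydrogen, and C3 bears a chain of two methylene groups that ends in the methyl ester. I commit to the connections. C1 binds C3 and O2 binds C4, while O2 stays on S9 and S9 stays on C1, so C1, C3, C4, O2 and S9 close into a five-membered ring in the product. C1-S9 drops to a single bond. C3-C4 is drawn triple on the left and double on the right. The ester group is drawn alike on both sides.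

The step drawn here, read from left to right, is a 1,3-dipolar cycloaddition of a sulfine (a thiocarbonyl oxide) to an alkyne.

I take the saddle point and the minima on both sides as optimised at B3LYP-D3(BJ)/def2-SVP in gas phase. Every other level here is a single point on those geometries. How high is the saddle point above the two separated molecules? What does each other level give for it? And by how much do the barriers differ?

Energies are given in electronic energy at B3LYP-D3(BJ)/def2-SVP in the gas phase and a barrier is counted from the separated molecules, unless something else is named. I start with the level of the geometry, where the calculation arrives at a barrier of 14.1 kcal/mol at B3LYP-D3(BJ)/def2-SVP in the gas phase, in electronic energy, above the separated molecules. I step along the names, one functional after another, and find a barrier of 24.1 kcal/mol at B3LYP/def2-SVP//B3LYP-D3(BJ)/def2-SVP in the gas phase, in electronic energy, above the separated molecules. One basis set after another comes next, and here stands a barrier of 14.0 kcal/mol at B3LYP-D3(BJ)/6-31G(d)//B3LYP-D3(BJ)/def2-SVP in the gas phase, in electronic energy, above the separated molecules.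

Now the other end of the step, the product set against the two starting molecules. In the same order, I begin with a reaction energy of -58.2 kcal/mol at B3LYP-D3(BJ)/def2-SVP in the gas phase, in electronic energy, between the separate, relaxed molecules of the two sides. Next comes a reaction energy of -48.6 kcal/mol at B3LYP/def2-SVP//B3LYP-D3(BJ)/def2-SVP in the gas phase, in electronic energy, between the separate, relaxed molecules of the two sides. The third entry is a reaction energy of -57.3 kcal/mol at B3LYP-D3(BJ)/6-31G(d)//B3LYP-D3(BJ)/def2-SVP in the gas phase, in electronic energy, between the separate, relaxed molecules of the two sides.

Back to the saddle point, and to the shifts against the level of the geometry. I keep the same order of levels. At B3LYP-D3(BJ)/def2-SVP, in electronic energy, the D3(BJ) dispersion term lowers the barrier, counted from the separated molecules, by 10.0 kcal/mol. That leaves the other basis set. From B3LYP-D3(BJ)/def2-SVP to B3LYP-D3(BJ)/6-31G(d)//B3LYP-D3(BJ)/def2-SVP the barrier, counted from the separated molecules, moves by 0.1 kcal/mol: the two values count as about the same; both barriers are in electronic energy in the gas phase. Outside that comparison, ωB97M-V/def2-TZVP, which benchmarks usually find more accurate, gives this step a barrier of 24.7 kcal/mol and a reaction energy of -46.4 kcal/mol on the same geometries.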